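What does "the barrier" of this step mean, when one saddle point can be quoted as several different numbers?

Let us go slowly, and start with the drawing: `CO/[CH:4]=[CH:1]/[CH:8]=[CH2:9].C[C:3](c1ccccc1)=[S:2]>>CO[C@@H:4]1[CH:1]=[CH:8][CH2:9][S:2][C@:3]1(C)c1ccccc1`. On the left, C4 carries the methoxy group and stands at one end of a chain of four carbons, C4, C1, C8 and C9, with C9 as a methylene end. C4 and C1 are joined by a double bond, and so are C8 and C9. The partner has C3 double-bonded to S2, and C3 carries a methyl group and a phenyl group.

The step drawn here, read from left to right, is a hetero-Diels-Alder reaction of a diene with a thiocarbonyl compound. Two bonds form, C4-C3 and C9-S2. C3-S2 drops to a single bond, as do C4-C1 and C8-C9, and C1-C8 gains double-bond character. The transition state in question is endo, with phenyl as the reference group, and its reacting atoms form a ring of six atoms.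

Three things are open. How high does that saddle point stand? How does its height move when the method for the energy is changed and the geometries stay? And where does the step end?

An energy needs a convention, and this text keeps to one. Unless the sentence names something else, read every energy as electronic energy at ωB97M-V/def2-TZVP on geometries from B3LYP-D3(BJ)/def2-SVP in the gas phase and every barrier as measured from the separated molecules. On that convention the step has a barrier that comes to 9.4 kcal/mol in electronic energy above the separated molecules at ωB97M-V/def2-TZVP//B3LYP-D3(BJ)/def2-SVP in the gas phase.

Now hold the geometries fixed and vary the method alone. Side by side, the barrier in electronic energy above the separated molecules in the gas phase, always with the saddle point and the minima on both sides as optimised at B3LYP-D3(BJ)/def2-SVP, comes to 2.9 kcal/mol at B3LYP-D3(BJ)/def2-SVP, 18.5 kcal/mol at B3LYP/6-31G(d), 6.3 kcal/mol at M06-2X/6-311+G(d,p), 7.8 kcal/mol at M06-2X/def2-TZVP and 9.4 kcal/mol at ωB97M-V/def2-TZVP. Each of these can also be stated as a shift against the method that produced the geometries. In electronic energy in the gas phase, the change from B3LYP-D3(BJ)/def2-SVP to B3LYP/6-31G(d)//B3LYP-D3(BJ)/def2-SVP raises the barrier, counted from the separated molecules, by 15.6 kcal/mol. Next, in electronic energy in the gas phase, the change from B3LYP-D3(BJ)/def2-SVP to M06-2X/6-311+G(d,p)//B3LYP-D3(BJ)/def2-SVP raises the barrier, counted from the separated molecules, by 3.4 kcal/mol. Likewise, in electronic energy in the gas phase, the change from B3LYP-D3(BJ)/def2-SVP to M06-2X/def2-TZVP//B3LYP-D3(BJ)/def2-SVP raises the barrier, counted from the separated molecules, by 4.9 kcal/mol.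

The surroundings of the molecules come last. At B3LYP-D3(BJ)/def2-SVP, in electronic energy, a conductor-like polarizable continuum model of acetonitrile in place of the gas phase raises the barrier, counted from the separated molecules, by 1.9 kcal/mol. Beside that, at B3LYP-D3(BJ)/def2-SVP, in electronic energy, the SMD (solvation model based on density) continuum model of acetonitrile in place of the gas phase raises the barrier, counted from the separated molecules, by 2.0 kcal/mol. Then, at B3LYP-D3(BJ)/def2-SVP, in electronic energy, the SMD (solvation model based on density) continuum model of toluene in place of the gas phase raises the barrier, counted from the separated molecules, by 1.9 kcal/mol.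

That leaves the end of the path, where the new ring stands closed. The step has a reaction energy that comes to -14.6 kcal/mol in electronic energy between the minima at the two ends of the path at B3LYP-D3(BJ)/def2-SVP in the gas phase. It also has a reaction energy that comes to -22.1 kcal/mol in electronic energy between the minima at the two ends of the path at ωB97M-V/def2-TZVP//B3LYP-D3(BJ)/def2-SVP in the gas phase.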